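Seeing an allyl ether on a benzene ring, the forecaster thought at once of a rearrangement in which all the bonds shift in a single pass. The starting material is `[CH2:1]=[CH:10][CH2:11][O:2][c:6]1[cH:5][cH:7][cH:3][cH:8]c1C(C)=O`, with the allyloxy group on C6 and an acetyl group on the neighbouring ring carbon. The other neighbour of C6 is C5, which carries only hydrogen. In the product `[CH2:11]=[CH:10][CH2:1][C@H:5]1[CH:7]=[CH:3][CH:8]=C(C(C)=O)[C:6]1=[O:2]` the allyl group has moved to C5 and is attached there through its other end. The drawn structures tell what has to happen. O2-C11 breaks. C5-C1 forms. C6-O2 rises to a double bond and becomes a ketone, C11-C10 rises to a double bond, and C10-C1 drops to a single bond. The atoms O2, C11, C10, C1, C5 and C6 are the six that close up into a ring at the transition state, and that ring has the chair shape.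

The forecaster reasoned that the main cost of the step would be the breaking up of the benzene ring's conjugation. It reasoned that this should put the barrier above that of an allyl vinyl ether without a benzene ring. The acetyl group was thought to pull electron density out of the ring, so that the attack by C5 should become a little harder. The forecaster expected no resistance at C5 itself, since that carbon carries only hydrogen.

On the geometry, the forecaster argued that the aryloxy part should leave easily. It also thought that C5 would have to bend out of the flat ring before the new bond could tighten. The oxygen-carbon bond was therefore expected to be stretched but still the shorter of the two partial bonds. With both partial bonds extended and neither finished, the forecaster judged that the transition state would be central.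

Now to the optimised saddle point, starting with the new carbon-carbon contact. The structure has C5-C1 measuring 2.23 Å at the transition state, against C5-C1 measuring 1.57 Å at the product end of the path. The blind forecast of 2.25 Å for C5-C1 at the transition state was 0.02 Å too long, which counts as a hit. The ether bond comes next, and the saddle point shows O2-C11 measuring 2.14 Å, set against O2-C11 measuring 1.43 Å at the reactant end of the path. For this distance, the blind forecast of 2.10 Å for O2-C11 at the transition state was 0.04 Å too short, which counts as a hit. The saddle point is a proper one with a single imaginary frequency of 362i cm-1. In that vibration C5-C1 makes up 51% of the stretching of the two forming and breaking bonds in the imaginary mode, and O2-C11 makes up 49% of the stretching of the two forming and breaking bonds in the imaginary mode.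

Lengths tell only part of how far a bond has come. For what follows, the charges are IAO charges and the bond orders are of Wiberg's kind, in the IAO basis, at B3LYP-D3(BJ)/def2-SVP. The two partial bonds come out with a bond order of 0.35 for C5-C1 at the transition state and a bond order of 0.28 for O2-C11. Turned into progress, C5-C1 has made 37% of its change in bond order, while O2-C11 has made 70% of its change in bond order. The bonds around them in the six-membered array show a bond order of 1.45 for C6-O2, a bond order of 1.51 for C11-C10 and a bond order of 1.43 for C10-C1. Out in the benzene ring the calculation finds a bond order of 1.28 for C5-C7 and a bond order of 1.54 for C7-C3. The oxygen is worth a look as well: it goes from O2 with a charge of -0.37 e at the reactant end of the path to O2 with a charge of -0.45 e at the transition state. Averaged over the pair, the two forming and breaking bonds have made 53% of their change in bond order on average. As to where on the path the saddle point lies, the blind forecast that the transition state would be central holds: the saddle point is central.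

What remains is the energy. Throughout, energies are given in electronic energy at ωB97M-V/def2-TZVP//B3LYP-D3(BJ)/def2-SVP in the gas phase, unless something else is named, and a barrier is counted from the reactant at its lowest located minimum. The product side gives a reaction energy in electronic energy between the separate, relaxed molecules of the two sides at ωB97M-V/def2-TZVP//B3LYP-D3(BJ)/def2-SVP in the gas phase that comes to 7.7 kcal/mol. A polar surrounding has an effect on the climb: going from the gas phase to the SMD (solvation model based on density) continuum model of acetonitrile at B3LYP-D3(BJ)/def2-SVP, in electronic energy, lowers the barrier, counted from the reactant at its lowest located minimum, by 1.1 kcal/mol. The functional used for the geometry gives a barrier of 32.4 kcal/mol in electronic energy above the reactant at its lowest located minimum at B3LYP-D3(BJ)/def2-SVP in the gas phase. A second functional returns a barrier of 39.5 kcal/mol in electronic energy above the reactant at its lowest located minimum at M06-2X/6-31G(d)//B3LYP-D3(BJ)/def2-SVP in the gas phase. The reference method yields a barrier of 38.2 kcal/mol in electronic energy above the reactant at its lowest located minimum at ωB97M-V/def2-TZVP//B3LYP-D3(BJ)/def2-SVP in the gas phase. The blind forecast of 33.0 kcal/mol for the barrier in electronic energy above the reactant at its lowest located minimum at ωB97M-V/def2-TZVP//B3LYP-D3(BJ)/def2-SVP in the gas phase was 5.2 kcal/mol too low.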